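Start with the drawing, as you would at the board. In the ring of `COC(=O)[c:2]1[n:4][n:5][cH:1][n:11][n:7]1`, C2 carries the ester group and C1 carries a hydrogen, and each of these carbons sits between two ring nitrogens. In `[CH:6]#[C:8]c1cccnc1`, the end carbon C6 carries a hydrogen and its neighbour C8 carries the pyridine ring. Here is the step as drawn: `COC(=O)[c:2]1[n:4][n:5][cH:1][n:11][n:7]1.c1cncc([C:8]#[CH:6])c1>>COC(=O)[C@@:2]12[N:4]=[N:5][C@@H:1]([N:11]=[N:7]1)[C:8](c1cccnc1)=[CH:6]2`.

As drawn, from left to right, this step is a Diels-Alder reaction of an azine with an alkyne.

What must change? Two bonds form, C2-C6 and C1-C8. N4-N5 rises to a double bond, and so does N7-N11. C2-N4, C2-N7, C1-N5 and C1-N11 each drop to a single bond. The C6-C8 triple bond is drawn as a double bond in the product.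

What would you expect from the structures alone? The forecaster reasoned that four nitrogens and the ester on C2 would make the ring a strong acceptor of electrons from the alkyne. It judged the alkyne to be a weak donor, and it expected that the linear alkyne would have to bend. The forecaster concluded that the barrier would be a balance of these factors. The forecaster argued that two new sigma bonds would outweigh the alkyne pi bond given up and the stabilisation of the ring. It expected the bicyclic product to take back some of that gain. The step should still run downhill.

So how high is the barrier? Here the level is ωB97M-V/def2-TZVP//B3LYP-D3(BJ)/def2-SVP in the gas phase, energies are told in electronic energy and a barrier is measured from the separated molecules, save where something else is named. The saddle point stands at a 15.1 kcal/mol barrier in electronic energy above the separated molecules at ωB97M-V/def2-TZVP//B3LYP-D3(BJ)/def2-SVP in the gas phase. As for the barrier, the blind forecast of 21.0 kcal/mol for the barrier in electronic energy above the separated molecules at ωB97M-V/def2-TZVP//B3LYP-D3(BJ)/def2-SVP in the gas phase lies 5.9 kcal/mol over the calculated value.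

Now you can walk through the kinds of energy. Zero-point energy is the vibrational energy that a molecule keeps even at absolute zero. Include it and you have a 15.7 kcal/mol barrier in electronic energy with zero-point energy above the separated molecules at ωB97M-V/def2-TZVP//B3LYP-D3(BJ)/def2-SVP in the gas phase. Enthalpy comes next, with a 15.2 kcal/mol barrier in enthalpy above the separated molecules at ωB97M-V/def2-TZVP//B3LYP-D3(BJ)/def2-SVP in the gas phase. Turn to free energy and you meet a 28.6 kcal/mol barrier in free energy (harmonic, 1 atm) above the separated molecules at ωB97M-V/def2-TZVP//B3LYP-D3(BJ)/def2-SVP in the gas phase. The treatment of low modes brings a 29.8 kcal/mol barrier in free energy (low modes after Grimme, 1 atm) above the separated molecules at ωB97M-V/def2-TZVP//B3LYP-D3(BJ)/def2-SVP in the gas phase. What about the standard state? The harmonic treatment gives a 26.7 kcal/mol barrier in free energy (harmonic, 1 M) above the separated molecules at ωB97M-V/def2-TZVP//B3LYP-D3(BJ)/def2-SVP in the gas phase. Its partner with the low modes treated is a 27.9 kcal/mol barrier in free energy (low modes after Grimme, 1 M) above the separated molecules at ωB97M-V/def2-TZVP//B3LYP-D3(BJ)/def2-SVP in the gas phase.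

What happens if you keep the geometries and vary the level? The barrier in electronic energy above the separated molecules in the gas phase, always with the saddle point and the minima on both sides as optimised at B3LYP-D3(BJ)/def2-SVP, comes to 10.6 kcal/mol at B3LYP-D3(BJ)/def2-SVP, 13.3 kcal/mol at B3LYP-D3(BJ)/def2-TZVP, 13.9 kcal/mol at M06-2X/6-311+G(d,p), 14.6 kcal/mol at ωB97X-D/def2-SVP and 15.1 kcal/mol at ωB97M-V/def2-TZVP. Now set each one beside the geometry's own level. From B3LYP-D3(BJ)/def2-SVP to B3LYP-D3(BJ)/def2-TZVP//B3LYP-D3(BJ)/def2-SVP the barrier, counted from the separated molecules, rises by 2.7 kcal/mol; both barriers are in electronic energy in the gas phase. Next, from B3LYP-D3(BJ)/def2-SVP to M06-2X/6-311+G(d,p)//B3LYP-D3(BJ)/def2-SVP the barrier, counted from the separated molecules, rises by 3.3 kcal/mol; both barriers are in electronic energy in the gas phase. Finally, from B3LYP-D3(BJ)/def2-SVP to ωB97X-D/def2-SVP//B3LYP-D3(BJ)/def2-SVP the barrier, counted from the separated molecules, rises by 4.0 kcal/mol; both barriers are in electronic energy in the gas phase.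

And where does the step lead? The path ends with a -37.6 kcal/mol reaction energy in electronic energy between the minima at the two ends of the path at ωB97M-V/def2-TZVP//B3LYP-D3(BJ)/def2-SVP in the gas phase. The path also carries a -35.9 kcal/mol reaction energy in electronic energy between the minima at the two ends of the path at B3LYP-D3(BJ)/def2-SVP in the gas phase. The step delivers a -43.9 kcal/mol reaction energy in electronic energy between the separate, relaxed molecules of the two sides at ωB97M-V/def2-TZVP//B3LYP-D3(BJ)/def2-SVP in the gas phase. The blind forecast of -29.0 kcal/mol for the reaction energy in electronic energy between the separate, relaxed molecules of the two sides at ωB97M-V/def2-TZVP//B3LYP-D3(BJ)/def2-SVP in the gas phase lies 14.9 kcal/mol over the calculated value.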